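On one side stands an aldehyde carbon with an isopropyl group beside it, on the other a carbon carrying two methyl groups and two hydroxyl groups: `CC(C)[CH:6]=[O:1].C[C:4](O)([OH:8])[CH3:9]>>C[C:4](O)=[O:8].CC(C)[CH:6]([OH:1])[CH3:9]`.

This step is classed by the bonds that change in it: a carbon-carbon bond forms, a hydrogen-oxygen bond forms, a carbon-carbon bond breaks, a hydrogen-oxygen bond breaks, a carbon-oxygen single bond becomes a double bond and a carbon-oxygen double bond becomes a single bond; the other members are steps that start from two molecules, taken from a public data set and computed anew, that share this pattern. In the steps of one class the same bonds change and the same ones share an atom; the members have at most 10 non-hydrogen atoms.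

The aldehyde is isobutyraldehyde. Its carbonyl carbon C6 bears one hydrogen, the isopropyl group and the oxygen O1, which is joined to C6 by a double bond and to nothing else. The carbon next to C6 bears two methyl groups and one hydrogen. The partner is the hydrate of acetone. Its central carbon C4 bears four groups: the methyl carbon C9, a second methyl group, the hydroxyl oxygen O8 with its hydrogen H8, and a second hydroxyl group. Neither molecule carries a formal charge.

C4-C9 breaks and C9-C6 forms: the methyl carbon C9 is bonded to C4 on the left of the arrow and to C6 on the right. O8-H8 breaks and H8-O1 forms, which gives the hydrogen H8 a new partner in the carbonyl oxygen. C4-O8 rises to a double bond, and C6-O1 drops to a single bond. At the saddle point the reacting atoms form a ring of six atoms: C4, C9, C6, O1, H8 and O8. Of these, C6 and O1 belong to the aldehyde and the other four to the hydrate.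

One product is acetic acid, in which C4 now bears one methyl group, the second hydroxyl group and the doubly bonded O8. The other is a secondary alcohol, in which C6 now bears its hydrogen, the isopropyl group, the methyl carbon C9 and the hydroxyl oxygen O1 with the former H8.

In this class two molecules meet at the saddle point; level, geometries and harmonic frequencies: B3LYP-D3(BJ)/def2-SVP; ideal gases, 298.15 K, 1 atm each; barriers count from the separated molecules. A Gibbs free energy of activation adds to the electronic barrier the changes in zero-point energy, thermal enthalpy and, times minus the temperature, entropy. The electronic barrier of this step, 57.7 kcal/mol, becomes 67.5 kcal/mol in free energy: the correction amounts to +9.8 kcal/mol. Taken alone the entropy term amounts to +12.4 kcal/mol; joining two freely moving molecules into one unit at the saddle point trades translation and rotation for vibration. The class is counted over 109 steps: their median correction is +10.8 kcal/mol, and four in five of them fall between +9.4 kcal/mol and +12.7 kcal/mol; the step told here lies inside that range. On a further step of the class add 10.8 kcal/mol to the electronic barrier and keep a margin of 1.9 kcal/mol: that held in at least four of five counted steps. For this step the sum is 68.5 kcal/mol, the computed barrier 67.5 kcal/mol: a gap of 1.0 kcal/mol, inside the margin. This step's electronic barrier is better taken from ωB97M-V/def2-TZVP, which on the same geometries gives 68.2 kcal/mol.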